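Two bonds to make in `Fc1ccccc1[C:9]#[N+:8][O-:4].COC(=O)[C:6]#[C:1]C(F)(F)F>>COC(=O)[c:6]1[o:4][n:8][c:9](-c2ccccc2F)[c:1]1C(F)(F)F`: C9-C1 and O4-C6. As drawn, from left to right, this step is a 1,3-dipolar cycloaddition of a nitrile oxide to an alkyne.

The nitrile oxide is `Fc1ccccc1[C:9]#[N+:8][O-:4]`. Its reacting chain runs C9, N8, O4: C9 is triple-bonded to N8, N8 carries the formal plus charge, and O4, singly bonded to N8, carries the formal minus charge. N8 has no substituent beyond C9 and O4, and O4 has no other bond. Outside the chain, C9 bears a phenyl ring with a fluorine on the ring carbon next to the point of attachment.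

The alkyne is `COC(=O)[C:6]#[C:1]C(F)(F)F`. Its triple bond joins C1 and C6. C6 bears a methyl ester group, attached through the carbonyl carbon, and C1 bears a trifluoromethyl group. None of the five reacting atoms bears a hydrogen.

The two alkyne carbons carry different groups, and the drawing pairs them with the chain ends in one particular way: O4 bonds to C6, the ester end, and C9 bonds to C1, the trifluoromethyl end. Written with localised bonds, C9-N8 drops to a double bond, and C1-C6 drops to a double bond as well. Every atom of both reactants ends up in the product.

What is new in `COC(=O)[c:6]1[o:4][n:8][c:9](-c2ccccc2F)[c:1]1C(F)(F)F` is a five-membered ring of O4, N8, C9, C1 and C6, with the formal charges gone: C6 now bears O4 and the ester group, C1 the trifluoromethyl group and C9 the fluorophenyl ring.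

On geometries from B3LYP-D3(BJ)/def2-SVP throughout: electronic energies in the gas phase, with barriers from the separated molecules. Between B3LYP-D3(BJ)/def2-SVP and B3LYP-D3(BJ)/def2-TZVP this step's barrier moves by +4.0 kcal/mol: from 4.9 kcal/mol to 8.9 kcal/mol. For that change the class's median is +2.8 kcal/mol over 111 steps computed alike; eight of ten lie between +2.2 kcal/mol and +3.8 kcal/mol; this step lies over the upper end of that span. For a next step of this class computed alike: add the class's median to the barrier at B3LYP-D3(BJ)/def2-SVP and allow for 1.0 kcal/mol: in eight of ten or more of these steps the sum lay that near the barrier at B3LYP-D3(BJ)/def2-TZVP. On this step itself 4.9 kcal/mol with the median added gives 7.7 kcal/mol, 1.2 kcal/mol from the 8.9 kcal/mol at B3LYP-D3(BJ)/def2-TZVP: outside that allowance; without the median added the miss is 4.0 kcal/mol; this step is one of the 111 steps counted.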